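On seeing `CC(C)(C)Oc1cn[c:3]([O:7]/[CH:8]=[N:4]/C)nc1>>CC(C)(C)Oc1cn[c:3]([N:4](C)[CH:8]=[O:7])nc1`, the forecaster pictured the ring carbon C3 passing from O7 to N4 across the chain that links them. At the saddle point C3 would be bound in part to both atoms.

The step drawn here, read from left to right, is a Chapman rearrangement.

The drawn structures fix the bookkeeping. C3 is the pyrimidine carbon between the two ring nitrogens, and it carries O7. O7 is joined to C8, and C8 is joined by a double bond to N4, which bears a methyl group. The tert-butoxy group stands on the ring carbon opposite C3. On the way to the product C3-N4 forms and C3-O7 breaks, while O7-C8 rises to a double bond and C8-N4 drops to a single bond.

How high should the climb be? The forecaster reasoned that C3 would take up the incoming nitrogen lone pair readily from its place between the two ring nitrogens. That position should lower the barrier compared with a plain phenyl ring. The methyl group on N4 should help that nitrogen act as a nucleophile. The tert-butoxy group should oppose this activation only slightly because it would act from far away. The forecaster argued that poor alignment of the lone pair with C3 would hold the barrier up nonetheless.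

What should the saddle point look like? The forecaster pictured a concerted, roughly synchronous transfer of one carbon between two heteroatoms of similar size. Both C3-N4 and C3-O7 should be stretched beyond a normal single bond, with C3-N4 slightly the longer of the two. The forecaster expected a central transition state.

Now the energies of the path. Here the level is ωB97M-V/def2-TZVP//B3LYP-D3(BJ)/def2-SVP in the gas phase, energies are told in electronic energy and a barrier is measured from the reactant at its lowest located minimum, save where something else is named. End to end, the calculation finds a -20.9 kcal/mol reaction energy at ωB97M-V/def2-TZVP//B3LYP-D3(BJ)/def2-SVP in the gas phase, in electronic energy, between the reactant and the product, each at its lowest located minimum. Reaching the saddle point takes a 37.8 kcal/mol barrier at ωB97M-V/def2-TZVP//B3LYP-D3(BJ)/def2-SVP in the gas phase, in electronic energy, above the reactant at its lowest located minimum. The blind forecast of 29.0 kcal/mol for the barrier in electronic energy above the reactant at its lowest located minimum at ωB97M-V/def2-TZVP//B3LYP-D3(BJ)/def2-SVP in the gas phase came out 8.8 kcal/mol too low.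

The breaking bond comes next. Along C3-O7 the optimised structures have a C3-O7 distance of 1.38 Å at the reactant end of the path and a C3-O7 distance of 1.67 Å at the transition state. The forecast of 1.85 Å for C3-O7 came out 0.18 Å too long.

On the other side of the migrating carbon stands the forming bond. Here the path shows a C3-N4 distance of 1.40 Å at the product end of the path and a C3-N4 distance of 1.79 Å at the transition state. The forecast of 1.95 Å for C3-N4 came out 0.16 Å too long.

Where does charge sit, and how far has each bond come? By bond order is meant the Wiberg bond order in the IAO basis, by charge the IAO charge, at B3LYP-D3(BJ)/def2-SVP. The path shows a charge of -0.32 e on N4 at the reactant end of the path and a charge of -0.21 e on N4 at the transition state. For the other heteroatom it shows a charge of -0.31 e on O7 at the reactant end of the path and a charge of -0.37 e on O7 at the transition state. The migrating carbon has a charge of 0.42 e on C3 at the reactant end of the path and a charge of 0.44 e on C3 at the transition state.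

Around C8 the saddle point carries a bond order of 1.30 for O7-C8 and a bond order of 1.60 for C8-N4. At the migrating carbon it carries a bond order of 0.51 for C3-N4 and a bond order of 0.57 for C3-O7. C3-N4 has made 47% of its change in bond order, and C3-O7 has made 40% of its change in bond order. On average the two forming and breaking bonds stand at 44% of their change in bond order. The blind forecast that the transition state would be central holds: this is a central transition state.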